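In `O=[C:3]=[C:9](Cl)Cl.CC(C)(C)C[C:2]#[CH:6]>>CC(C)(C)C[C:2]1=[CH:6][C:3](=O)[C:9]1(Cl)Cl`, two bonds have to form, C9-C2 and C3-C6. The drawing shows no bond that breaks outright. C9-C3, the carbon-carbon double bond of the ketene, drops to a single bond. C6-C2 is drawn triple on the left and double on the right. C9 bears the two chlorines and C3 the oxygen; C2 carries the alkyl chain and C6 its hydrogen. The product is drawn with a four-membered ring.

As drawn, from left to right, this step is a [2+2] cycloaddition of a ketene with an alkyne to a cyclobutenone.

Where do the structures of this step come from? The saddle point and the minima on both sides were optimised at B3LYP-D3(BJ)/def2-SVP in gas phase. Every other level here is a single point on those same structures. How high is the barrier over them, and what does each change of level do to it? Unless the sentence names something else, read every energy as electronic energy at B3LYP-D3(BJ)/def2-SVP in the gas phase and every barrier as measured from the separated molecules.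

Now the shifts, one level at a time. Begin with the two levels that share one basis set. With B3LYP-D3(BJ)/def2-SVP as the reference, B3LYP/6-31G(d)//B3LYP-D3(BJ)/def2-SVP gives a barrier, counted from the separated molecules, that is 6.4 kcal/mol higher, in electronic energy in the gas phase. With B3LYP-D3(BJ)/def2-SVP as the reference, B3LYP-D3(BJ)/6-31G(d)//B3LYP-D3(BJ)/def2-SVP gives a barrier, counted from the separated molecules, that is 1.6 kcal/mol lower, in electronic energy in the gas phase.

The next single point has a different functional and a different basis set from the optimisation. With B3LYP-D3(BJ)/def2-SVP as the reference, M06-2X/def2-TZVP//B3LYP-D3(BJ)/def2-SVP gives a barrier, counted from the separated molecules, that is 6.4 kcal/mol higher, in electronic energy in the gas phase.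

Two further levels keep the basis set of the optimisation and change the functional. With B3LYP-D3(BJ)/def2-SVP as the reference, PBE0-D3(BJ)/def2-SVP//B3LYP-D3(BJ)/def2-SVP gives a barrier, counted from the separated molecules, that is 2.2 kcal/mol lower, in electronic energy in the gas phase. With B3LYP-D3(BJ)/def2-SVP as the reference, ωB97X-D/def2-SVP//B3LYP-D3(BJ)/def2-SVP gives a barrier, counted from the separated molecules, that is 3.9 kcal/mol higher, in electronic energy in the gas phase.

How high, then, is the barrier at each level? The shifts are differences; the barriers themselves come now, in the same order, headed by the level of the optimisation. Keeping the structures of the saddle point and of the minima on both sides as B3LYP-D3(BJ)/def2-SVP gave them, the barrier in electronic energy above the separated molecules in the gas phase is 5.8 kcal/mol at B3LYP-D3(BJ)/def2-SVP, 12.2 kcal/mol at B3LYP/6-31G(d), 4.2 kcal/mol at B3LYP-D3(BJ)/6-31G(d), 12.2 kcal/mol at M06-2X/def2-TZVP, 3.6 kcal/mol at PBE0-D3(BJ)/def2-SVP and 9.7 kcal/mol at ωB97X-D/def2-SVP.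

What separates the two sides of the step in energy? The starting entry is a reaction energy of -59.2 kcal/mol at B3LYP-D3(BJ)/def2-SVP in the gas phase, in electronic energy, between the separate, relaxed molecules of the two sides. The pair on the shared basis set has a reaction energy of -53.2 kcal/mol at B3LYP/6-31G(d)//B3LYP-D3(BJ)/def2-SVP in the gas phase, in electronic energy, between the separate, relaxed molecules of the two sides and a reaction energy of -61.0 kcal/mol at B3LYP-D3(BJ)/6-31G(d)//B3LYP-D3(BJ)/def2-SVP in the gas phase, in electronic energy, between the separate, relaxed molecules of the two sides. Next stands a reaction energy of -51.9 kcal/mol at M06-2X/def2-TZVP//B3LYP-D3(BJ)/def2-SVP in the gas phase, in electronic energy, between the separate, relaxed molecules of the two sides. The two remaining levels come to a reaction energy of -67.9 kcal/mol at PBE0-D3(BJ)/def2-SVP//B3LYP-D3(BJ)/def2-SVP in the gas phase, in electronic energy, between the separate, relaxed molecules of the two sides and a reaction energy of -63.6 kcal/mol at ωB97X-D/def2-SVP//B3LYP-D3(BJ)/def2-SVP in the gas phase, in electronic energy, between the separate, relaxed molecules of the two sides.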